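`c1ccc([C:8]#[N+:9][S-:1])cc1.C[Si](C)(C)[C:4]#[CH:6]`

Two bonds have to be made, C8-C6 and S1-C4, and the drawing marks no bond as broken outright. That claim deserves checking against the structures themselves. The reaction, as drawn, is `c1ccc([C:8]#[N+:9][S-:1])cc1.C[Si](C)(C)[C:4]#[CH:6]>>C[Si](C)(C)[c:4]1[s:1][n:9][c:8](-c2ccccc2)[cH:6]1`. The step drawn here, read from left to right, is a 1,3-dipolar cycloaddition of a nitrile sulfide to an alkyne.

Count the atoms on the left. On the nitrile sulfide, C8 carries the phenyl ring and a triple bond to N9, and N9 is joined to S1; the formal charges put plus on N9 and minus on S1. On the alkyne, C4 carries the trimethylsilyl group and a triple bond to C6, and C6 carries the one hydrogen. Now the right side. Going round the ring one meets S1, N9, C8, C6, C4 and then S1 again. The drawn ring of the product has five members. The phenyl ring stays on C8, the trimethylsilyl group stays on C4, the hydrogen stays on C6, and S1 and N9 stay joined. C8-N9 and C6-C4 are drawn triple on the left and stand inside the ring on the right. The formal charges of the left side are gone on the right.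

That much is drawing. Distances and energies must come from the calculation, and its terms have to be stated plainly. For the bonds, the bond orders are of Wiberg's kind, in the IAO basis and the charges are IAO charges. For the energies, unless the sentence names something else, read every energy as electronic energy at B3LYP-D3(BJ)/def2-SVP in the gas phase and every barrier as measured from the complex of the two partners.

Where does the transition state lie, judged by the two forming bonds? At the transition state the two forming bonds stand, on average, at 18% of their change in bond order; under 40% counts as early and over 60% as late, so it is early; the per cent of the stretch measures something else, the place on the way. And where on the stretch does it stand? 21% of the stretch of the path in which the bonds change lies before the transition state. Along the path the bonds change in one stage.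

What does it take to reach that transition state from the complex of the two partners? The calculation finds a barrier of 11.7 kcal/mol above the complex of the two partners, in electronic energy at B3LYP-D3(BJ)/def2-SVP in the gas phase. Beside that number stands a barrier of 14.8 kcal/mol above the complex of the two partners, in electronic energy at ωB97M-V/def2-TZVP//B3LYP-D3(BJ)/def2-SVP in the gas phase.

Now the atoms themselves: what separates C8 from C6, and S1 from C4, at the next point worth checking? The point at 25% of the stretch of the path in which the bonds change has an electronic energy at B3LYP-D3(BJ)/def2-SVP in the gas phase of 11.4 kcal/mol above the complex of the two partners, with 2.16 Å for C8-C6 (bond order 0.33), 2.87 Å for S1-C4 (0.24).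

And at the close of the stretch, what do C8-C6 and S1-C4 show? The point at 100% of that stretch has an energy of -58.2 kcal/mol, with 1.46 Å for C8-C6 (bond order 1.19), 1.86 Å for S1-C4 (1.10).

Even so, the path goes on beyond the point at 100% of that stretch: the energy there is still 10.9 kcal/mol above the minimum at the product end of the path. The step as drawn carries a -69.1 kcal/mol reaction energy between the minima at the two ends of the path, in electronic energy at B3LYP-D3(BJ)/def2-SVP in the gas phase.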